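Before any numbers, look at what sits on the reacting atoms, as you would with a new substrate. Here is the acetyl case as drawn: `C/[N+:8]([CH2-:4])=[CH:3]/[C:9](C)=[O:6].N#CC[CH:2]=[CH2:5]>>C[N:8]1[CH2:4][C@@H:2](CC#N)[CH2:5][C@@H:3]1[C:9](C)=[O:6]`. The three-atom dipole runs C3, N8, C4. N8 is the middle atom; it carries a methyl group and the formal plus charge, and it is double-bonded to C3 as drawn. C4 is a bare methylene with the formal minus charge. The partner is the same in all four members, `[CH2:5]=[CH:2]CC#N`. Its double bond joins C2, which bears the cyanomethyl group, to C5, a plain methylene end. A methylene stands between the cyano group and C2.

The bonds that must form are C3-C5 and C4-C2. The alkene bond C5-C2 drops to a single bond, as does the dipole's C3-N8 bond, and a five-membered ring with N8 in it closes. For the acetyl member that ring is `C[C:9](=[O:6])[C@H:3]1[CH2:5][C@H:2](CC#N)[CH2:4][N:8]1C`, with the acetyl group on C3 and the cyanomethyl group on C2.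

One position varies between the members: the group on C3. That carbon is itself a reacting atom, and the group stands directly on one end of the new C3-C5 bond. The four dipoles are the acetyl member `[CH2-:4]/[N+:8](C)=[CH:3]\[C:9](C)=[O:6]`, the vinyl member `C=C/[CH:3]=[N+:8](\[CH2-:4])C`, the hydrogen member `[CH2:3]=[N+:8]([CH2-:4])C` and the methyl member `[CH2-:4]/[N+:8](C)=[CH:3]\C`. They fall into two pairs as drawn. In the acetyl and vinyl members C3 carries a group with a double bond of its own, right next to the double bond to N8. In the acetyl member that is C9 with O6 on it, and in the vinyl member a carbon-carbon double bond. In the hydrogen and methyl members C3 carries no such group. The hydrogen member has the same bare methylene at C3 as at C4, and the methyl member puts one saturated carbon on C3.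

What would one expect from these drawings alone? The forecaster reasoned that the methylene would cut the cyano group off from the alkene. It reasoned that the alkene would then be close to neutral and that the barrier would depend mostly on how reactive and how stabilized the dipole was. The forecaster judged that the hydrogen member would have the lowest barrier, since its dipole would be the least stabilized and the least hemmed in at C3. The forecaster expected that the methyl member would sit a bit above it, since a methyl group would get in the way at C3 and would offer no delocalization. The vinyl member should come next, since its conjugation would spread charge over the dipole and that gain would be lost on the way to the product. The forecaster expected that the acetyl member would have the highest barrier, since the acetyl group would pull electron density off C3 and would stabilize the dipole by conjugation more than vinyl would.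

The next question for a chemist is how high each climb is. What follows is electronic energy at ωB97M-V/def2-TZVP on geometries from B3LYP-D3(BJ)/def2-SVP in the gas phase, with each barrier counted from the separated molecules, wherever nothing else is named. The blind forecast that the barriers would rise in the order the hydrogen member, the methyl member, the vinyl member and the acetyl member holds as far as the calculation tells them apart: in rising order of the barrier in electronic energy above the separated molecules at ωB97M-V/def2-TZVP//B3LYP-D3(BJ)/def2-SVP in the gas phase: the hydrogen member, -3.0 kcal/mol; the vinyl member, -0.4 kcal/mol, and the methyl member, -0.3 kcal/mol, about the same; the acetyl member, 4.4 kcal/mol. The calculation spans a range of 7.4 kcal/mol between the lowest and the highest value of the barrier in electronic energy above the separated molecules at ωB97M-V/def2-TZVP//B3LYP-D3(BJ)/def2-SVP in the gas phase in the series. Beside it, the method used for the geometries gives a range of 6.7 kcal/mol between the lowest and the highest value of the barrier in electronic energy above the separated molecules at B3LYP-D3(BJ)/def2-SVP in the gas phase in the series.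

Then look at the whole reaction, from the separate molecules to the finished ring. In the calculation, in rising order of the reaction energy in electronic energy between the separate, relaxed molecules of the two sides at ωB97M-V/def2-TZVP//B3LYP-D3(BJ)/def2-SVP in the gas phase: the hydrogen member, -75.8 kcal/mol; the methyl member, -73.2 kcal/mol; the vinyl member, -69.8 kcal/mol; the acetyl member, -57.1 kcal/mol. Does the reaction energy go along with the barrier here?

Among the four members, in every pair that differs in both, the lower barrier in electronic energy above the separated molecules at ωB97M-V/def2-TZVP//B3LYP-D3(BJ)/def2-SVP in the gas phase goes with the lower reaction energy between the separate, relaxed molecules of the two sides.

Next come the two new bonds at the transition state. Bond orders are Wiberg bond orders in the IAO basis and charges are IAO charges, at B3LYP-D3(BJ)/def2-SVP. The transition state is early in all four members. On the C3 side of the ring, C3-C5 has made 22% of its change in bond order at the transition state of the hydrogen member, and C3-C5 has made 25% of its change in bond order at the transition state of the methyl member. For the two members with a double bond in the group on C3, C3-C5 has made 25% of its change in bond order at the transition state of the vinyl member, and C3-C5 has made 28% of its change in bond order at the transition state of the acetyl member. At the other new bond, in rising order of the share of its change in bond order that C4-C2 has made at the transition state: the hydrogen member, 20%, and the methyl member, 23%, about the same; the vinyl member, 29%; the acetyl member, 37%. Setting the two bonds of a member side by side, at the transition state of the hydrogen member, C3-C5 and C4-C2 are about equally far along, and C3-C5 and C4-C2 are about equally far along at the transition state of the methyl member.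

Charges are the last thing to read, starting on the alkene. Its carbons show C5 with a charge of -0.30 e at the transition state of the acetyl member and C2 with a charge of -0.16 e. Beside those stand C5 with a charge of -0.32 e at the transition state of the vinyl member and C2 with a charge of -0.16 e. Then come C5 with a charge of -0.32 e at the transition state of the hydrogen member and C2 with a charge of -0.17 e. The remaining pair is C5 with a charge of -0.32 e at the transition state of the methyl member and C2 with a charge of -0.18 e.

For the carbon that bears the group, in rising order of the charge on C3 at the transition state: the hydrogen member, -0.29 e; the acetyl member, -0.17 e; the methyl member, -0.12 e, and the vinyl member, -0.12 e, about the same. Does the charge on C3 go along with the barrier here?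

Among the four members, in three of the five pairs that differ in both, the lower barrier in electronic energy above the separated molecules at ωB97M-V/def2-TZVP//B3LYP-D3(BJ)/def2-SVP in the gas phase goes with the more negative charge on C3 at the transition state, in the other two with the less negative: the two do not go one way together.

Now the methylene end of the dipole, C4. At that end, in rising order of the charge on C4 at the transition state: the hydrogen member, -0.31 e, and the methyl member, -0.30 e, about the same; the vinyl member, -0.25 e; the acetyl member, -0.21 e. Does the charge on C4 go along with the barrier here?

Among the four members, in every pair that differs in both, the lower barrier in electronic energy above the separated molecules at ωB97M-V/def2-TZVP//B3LYP-D3(BJ)/def2-SVP in the gas phase goes with the more negative charge on C4 at the transition state; in one further pair the barrier differs though that charge does not.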